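Start with the groups at the reacting atoms, as drawn: `CC(C)[C:8]#[N+:9][N-:4][C:1](c1ccccc1)=[O:5]>>CC(C)[c:8]1[n:9][n:4][c:1](-c2ccccc2)[o:5]1`. The step drawn here, read from left to right, is a ring closure of an N-acyl nitrile imine to a 1,3,4-oxadiazole. What do you see on the left? An isopropyl group sits on C8, and C8 is joined to N9 by a triple bond. N9 carries the formal plus charge, and its neighbour N4 carries the formal minus charge. N4 is bonded to C1, the carbon of a benzoyl group: C1 holds the phenyl ring and a double bond to O5. You are looking at an open chain of labelled atoms, with C8 at one end and O5 at the other. And on the right? You see a five-membered ring of two neighbouring nitrogens, one oxygen and two carbons, with no formal charge on any atom. Which bond is new? C8-O5, and it closes the ring. Which bond is gone? None is: the drawing marks no bond as broken. C1-O5 drops to a single bond, and N4-C1 rises to a double bond. C8-N9, triple on the left, is a double bond on the right. C8 now has the isopropyl group, N9 and O5 as its neighbours; C1 has the phenyl ring, N4 and O5.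

Both levels are run on one set of geometries, from B3LYP-D3(BJ)/def2-SVP; the energies are electronic, in the gas phase; reaction energies are differences between the reactant and the product, each at its lowest located minimum. For this step the calculation gives a reaction energy of -31.3 kcal/mol at B3LYP/def2-SVP and of -32.3 kcal/mol at B3LYP-D3(BJ)/def2-SVP: the reaction energy shifts by -1.0 kcal/mol. Within the class, over 134 counted steps, the median shift is -0.9 kcal/mol, with eight of ten between -1.0 kcal/mol and -0.5 kcal/mol; this step, one of those counted, lies at the lower end of that span. For a further step in this class, take 0.9 kcal/mol off the value at B3LYP/def2-SVP, and the result estimates that step's reaction energy at B3LYP-D3(BJ)/def2-SVP; 0.4 kcal/mol is the margin, that span's farthest reach from its median; what the margin covers is the shift's spread among the counted steps, not the error of either level. For this step the rule yields -31.3 kcal/mol less 0.9 kcal/mol, that is -32.2 kcal/mol, where B3LYP-D3(BJ)/def2-SVP gives -32.3 kcal/mol, a gap of 0.1 kcal/mol, inside the margin. With the geometries unchanged, a better level, ωB97M-V/def2-TZVP, gives this step a reaction energy of -39.9 kcal/mol.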